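The drawing `CC[C:8](/[CH:7]=[CH:6]/COC[CH:1]=[CH2:9])=[CH2:5]>>CC[C:8]1=[CH:7][C@@H:6]2COC[C@H:1]2[CH2:9][CH2:5]1` shows what sits on the reacting atoms. An ethyl group stands on C8, an inner carbon of the chain C5, C8, C7, C6, whose double bonds are C5-C8 and C6-C7. C6 carries a tether of a methylene, an ether oxygen and a second methylene. That tether ends at C1, the substituted carbon of the terminal vinyl group, whose double bond is C1-C9. C5 and C9 are bare methylene ends. The new bonds C6-C1 and C5-C9 form, while C5-C8, C6-C7 and C1-C9 drop to single bonds and C7-C8 rises to a double bond. The product holds a six-membered ring fused to a five-membered ring that contains the oxygen.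

The step drawn here, read from left to right, is an intramolecular Diels-Alder reaction.

The saddle point discussed here has a trans ring fusion at the forming C6-C1 bond. From the structures one would expect the ethyl group to help only a little. The forecaster reasoned that a dienophile bearing only the tether would pair poorly with the diene. It expected a barrier at the high end for reactions of this kind, and the proximity given by the tether should offset that only in part. The forecaster argued that a trans fusion would force the tether across the diene, twisting the diene and stretching the forming C6-C1 bond. Turning two pi bonds into two sigma bonds should release much energy. The forecaster expected the trans-fused bicycle to pay a ring penalty, so that somewhat less energy should come free.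

The setting, unless another is named: electronic energy, ωB97M-V/def2-TZVP//B3LYP-D3(BJ)/def2-SVP, the gas phase, with a barrier measured from the reactant at its lowest located minimum. The calculation gives a barrier of 27.1 kcal/mol at ωB97M-V/def2-TZVP//B3LYP-D3(BJ)/def2-SVP in the gas phase, in electronic energy, above the reactant at its lowest located minimum. The blind forecast of 30.0 kcal/mol for the barrier in electronic energy above the reactant at its lowest located minimum at ωB97M-V/def2-TZVP//B3LYP-D3(BJ)/def2-SVP in the gas phase was 2.9 kcal/mol too high.

A second starting point is the minimum at the reactant end of the path. From there the climb comes out as a barrier of 23.5 kcal/mol at ωB97M-V/def2-TZVP//B3LYP-D3(BJ)/def2-SVP in the gas phase, in electronic energy, above the minimum at the reactant end of the path.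

The level of theory is the next thing to vary. One set of structures, the saddle point and the minima on both sides as optimised at B3LYP-D3(BJ)/def2-SVP, gives a barrier in electronic energy above the reactant at its lowest located minimum in the gas phase of 22.7 kcal/mol at B3LYP-D3(BJ)/def2-SVP, 21.8 kcal/mol at B3LYP-D3(BJ)/6-31G(d), 26.2 kcal/mol at M06-2X/6-311+G(d,p), 26.2 kcal/mol at ωB97X-D/def2-SVP and 27.1 kcal/mol at ωB97M-V/def2-TZVP. Each of the other levels can also be set beside the level of the geometry. From B3LYP-D3(BJ)/def2-SVP to B3LYP-D3(BJ)/6-31G(d)//B3LYP-D3(BJ)/def2-SVP the barrier, counted from the reactant at its lowest located minimum, moves by 0.9 kcal/mol: the two values count as about the same; both barriers are in electronic energy in the gas phase. From B3LYP-D3(BJ)/def2-SVP to M06-2X/6-311+G(d,p)//B3LYP-D3(BJ)/def2-SVP the barrier, counted from the reactant at its lowest located minimum, rises by 3.5 kcal/mol; both barriers are in electronic energy in the gas phase. From B3LYP-D3(BJ)/def2-SVP to ωB97X-D/def2-SVP//B3LYP-D3(BJ)/def2-SVP the barrier, counted from the reactant at its lowest located minimum, rises by 3.5 kcal/mol; both barriers are in electronic energy in the gas phase.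

The step leads to the bicycle `CCC1=C[C@@H]2COC[C@H]2CC1`. It ends with a reaction energy of -37.4 kcal/mol at ωB97M-V/def2-TZVP//B3LYP-D3(BJ)/def2-SVP in the gas phase, in electronic energy, between the reactant and the product, each at its lowest located minimum. The blind forecast of -33.0 kcal/mol for the reaction energy in electronic energy between the reactant and the product, each at its lowest located minimum at ωB97M-V/def2-TZVP//B3LYP-D3(BJ)/def2-SVP in the gas phase was 4.4 kcal/mol too high. The path itself has a reaction energy of -40.9 kcal/mol at ωB97M-V/def2-TZVP//B3LYP-D3(BJ)/def2-SVP in the gas phase, in electronic energy, between the minima at the two ends of the path. The level of the geometry gives a reaction energy of -38.4 kcal/mol at B3LYP-D3(BJ)/def2-SVP in the gas phase, in electronic energy, between the minima at the two ends of the path.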